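`CC(=O)c1ccc([CH2:3][CH2:5][S@:4](C)=[O:6])cc1`

Three bonds are in play, H3-O6, H3-C3 and C5-S4, and the reaction as drawn is `CC(=O)c1ccc([CH2:3][CH2:5][S@:4](C)=[O:6])cc1>>CC(=O)c1ccc([CH:3]=[CH2:5])cc1.C[S:4][OH:6]`. As drawn, from left to right, this step is a sulfoxide syn elimination. On the left stands one molecule, `CC(=O)c1ccc([CH2:3][CH2:5][S@:4](C)=[O:6])cc1`: a benzene ring with an acetyl group and, para to it, a two-carbon chain ending at sulfur. C3 is the chain carbon on the ring and carries two hydrogens, one of them H3. C5 is the next carbon along, a methylene bonded to C3 and to S4. S4 bears a methyl group and a doubly bonded O6, and it is drawn as a stereocentre. On the right stand two molecules. The first, `[CH2:5]=[CH:3]c1ccc(C(C)=O)cc1`, is an acetyl-substituted styrene, with C3 on the ring and C5 as the terminal methylene of its vinyl group. The second, `C[S:4][OH:6]`, is a short chain: a methyl group on S4, S4 on O6, and the former H3 on O6. C5-S4 breaks, and the sulfur leaves the carbon chain. H3-C3 breaks, H3 passes from C3 to O6, and H3-O6 is the new bond. C3-C5 rises to a double bond, and S4-O6 drops to a single bond. The geometries come from B3LYP-D3(BJ)/def2-SVP and stay the same at both levels; the energies are electronic, in the gas phase; each reaction energy is taken between the separate, relaxed molecules of the two sides. At B3LYP-D3(BJ)/def2-SVP this step's reaction energy is 10.9 kcal/mol; at B3LYP-D3(BJ)/def2-TZVP it is 16.6 kcal/mol; that is a shift of +5.7 kcal/mol. Over 121 counted steps of this class, the median shift is +4.7 kcal/mol, with eight of ten between +2.9 kcal/mol and +6.1 kcal/mol; among those counted, this step lies inside that span. For a further step in this class, the class's rule gives that step's reaction energy at B3LYP-D3(BJ)/def2-TZVP as the one at B3LYP-D3(BJ)/def2-SVP plus 4.7 kcal/mol, allowing 1.8 kcal/mol, as far as that span reaches from the median; the margin is on the shift between the two levels alone, not on how accurate either level is. For this step the rule yields 10.9 kcal/mol plus 4.7 kcal/mol, that is 15.6 kcal/mol; at B3LYP-D3(BJ)/def2-TZVP the calculation gives 16.6 kcal/mol; the difference, 1.0 kcal/mol, is inside the margin; without the median shift the two values lie 5.7 kcal/mol apart.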